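In `[CH:6](C(=O)N1CCS[C@@H]1COc1c(cccc1)OC)=[CH2:7].[CH:3]1=[CH:5][CH:1]=[CH:8]C1.c1c(cc(cc1C(F)(F)F)NC(=S)Nc1cc(cc(C(F)(F)F)c1)C(F)(F)F)C(F)(F)F>>S1[C@@H](N(C(=O)[C@H:6]2[C@@H:8]3C[C@@H:3]([CH:5]=[CH:1]3)[CH2:7]2)CC1)COc1c(OC)cccc1.c1c(cc(C(F)(F)F)cc1C(F)(F)F)NC(=S)Nc1cc(C(F)(F)F)cc(c1)C(F)(F)F`, two bonds have to be made, C7-C3 and C6-C8, and no bond is drawn as broken outright. Others change as drawn: C7-C6 becomes single, C3-C5 becomes a single bond, C1-C8 becomes a single bond, and C5-C1 becomes double. What sits on the reacting atoms? C6 carries the carbonyl group of an amide, and C7 is a methylene end. The amide nitrogen belongs to a five-membered ring that also holds a sulfur atom. C3 and C8 are both bonded to the ring methylene of the cyclopentadiene. The diaryl thiourea stands unchanged on both sides of the arrow. This is a Diels-Alder reaction of an unsaturated carbonyl compound with a thiourea or squaramide beside it.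

C6 and C7 differ in what they carry. Do the two new bonds have equal lengths at the saddle point? C7-C3 in the transition state, 2.04 Å, is shorter than C6-C8, 2.38 Å. How long are these two bonds in the product? The computation shows a C7-C3 separation of 1.56 Å at the end of the path and C6-C8 at 1.58 Å at the product end.

Wiberg bond orders were computed with GFN2-xTB. What do the new bonds look like by that measure at the saddle point? They show a C7-C3 bond order of 0.44 at the saddle point and a C6-C8 bond order of 0.24. And the bonds drawn double in the reactants? Those carry a C7-C6 bond order of 1.45 in the transition structure, a C3-C5 bond order of 1.40 and a C1-C8 bond order of 1.50. The bond drawn single between the two double bonds of the cyclopentadiene shows a C5-C1 bond order of 1.40.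

How high is the climb, and where does the step finish? The energies and structures are those of OrbMol v2, which is a neural network potential. The potential was built to copy ωB97M-V/def2-TZVPD. A small network taught on similar steps at the potential's target DFT level corrected geometries and energies alike. The scale is gas-phase electronic energy, from the reactant-side minimum; in that minimum the molecules form a single complex. The climb comes out as a 14.7 kcal/mol barrier. For the step as a whole, the computation returns a reaction energy that comes to -24.3 kcal/mol, from one end of the path to the other, with the products together as one complex. The barrier counts from a single conformer and arrangement of the partners, and a lower one may exist. A hydrogen bond that is not drawn joins a hydrogen on nitrogen of the diaryl thiourea to a carbonyl oxygen at all three points. A hydrogen bond that is not drawn joins another hydrogen on nitrogen of the diaryl thiourea to a carbonyl oxygen at all three points. The carbonyl group on the alkene lies under the diene (endo), and the other approach is not told here.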